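In the diene `[CH2:7]=[CH:9]/[CH:8]=[CH:6]\Cl` a chlorine sits on the terminal carbon C6, while the other terminus, C7, is an unsubstituted methylene end. In the alkene `[CH2:4]=[C:1](F)C(=O)OC` both substituents, a fluorine and a methyl ester group, stand on C1, and C4 is again a plain methylene end. The labelled reaction is `Cl/[CH:6]=[CH:8]\[CH:9]=[CH2:7].COC(=O)[C:1](F)=[CH2:4]>>COC(=O)[C@@:1]1(F)[CH2:7][CH:9]=[CH:8][C@@H:6](Cl)[CH2:4]1`.

The product shows how the two molecules are joined. C7-C1 forms and C6-C4 forms, so the substituted carbon of the alkene is linked to the unsubstituted end of the diene, and the chlorine-bearing carbon to the methylene end of the alkene. C7-C9 drops to a single bond, C8-C6 drops to a single bond and C1-C4 drops to a single bond, while C9-C8 rises to a double bond. The product `COC(=O)[C@@:1]1(F)[CH2:7][CH:9]=[CH:8][C@@H:6](Cl)[CH2:4]1` is a cyclohexene with two stereocentres, at C1 and at C6. At the saddle point the reacting atoms form a ring of six atoms, with the diene s-cis and the approach exo.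

The saddle point and the minima on both sides were optimised at B3LYP-D3(BJ)/def2-SVP, and the three further levels are single points on those geometries. Two questions are then open for this case. How much does the barrier of this step depend on the level that is named with it? And in which direction does each change of level act?

A convention is needed at this point: unless something else is named, an energy here is an electronic energy at B3LYP-D3(BJ)/def2-SVP in the gas phase, and a barrier is counted from the separated molecules.

The shifts come first, beginning with the two levels that share a functional. In the calculation, set against B3LYP-D3(BJ)/def2-SVP, M06-2X/6-31G(d)//B3LYP-D3(BJ)/def2-SVP raises the barrier, counted from the separated molecules, by 3.6 kcal/mol, both in electronic energy in the gas phase. With the other basis set, set against B3LYP-D3(BJ)/def2-SVP, M06-2X/6-311+G(d,p)//B3LYP-D3(BJ)/def2-SVP raises the barrier, counted from the separated molecules, by 4.1 kcal/mol, both in electronic energy in the gas phase. For the remaining level, set against B3LYP-D3(BJ)/def2-SVP, PBE0-D3(BJ)/def2-TZVP//B3LYP-D3(BJ)/def2-SVP raises the barrier, counted from the separated molecules, by 2.0 kcal/mol, both in electronic energy in the gas phase.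

How high, then, is the barrier itself in each case? At the geometry's own level the calculation finds an 18.9 kcal/mol barrier in electronic energy above the separated molecules at B3LYP-D3(BJ)/def2-SVP in the gas phase. The single points yield a 22.4 kcal/mol barrier in electronic energy above the separated molecules at M06-2X/6-31G(d)//B3LYP-D3(BJ)/def2-SVP in the gas phase. Next stands a 22.9 kcal/mol barrier in electronic energy above the separated molecules at M06-2X/6-311+G(d,p)//B3LYP-D3(BJ)/def2-SVP in the gas phase. The series closes with a 20.9 kcal/mol barrier in electronic energy above the separated molecules at PBE0-D3(BJ)/def2-TZVP//B3LYP-D3(BJ)/def2-SVP in the gas phase.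

What does the step release between the separate molecules of the two sides? The optimisation level has a reaction energy of -48.0 kcal/mol in electronic energy between the separate, relaxed molecules of the two sides at B3LYP-D3(BJ)/def2-SVP in the gas phase. The computed counterparts are a reaction energy of -52.8 kcal/mol in electronic energy between the separate, relaxed molecules of the two sides at M06-2X/6-31G(d)//B3LYP-D3(BJ)/def2-SVP in the gas phase and a reaction energy of -50.4 kcal/mol in electronic energy between the separate, relaxed molecules of the two sides at M06-2X/6-311+G(d,p)//B3LYP-D3(BJ)/def2-SVP in the gas phase. The remaining single point comes to a reaction energy of -49.6 kcal/mol in electronic energy between the separate, relaxed molecules of the two sides at PBE0-D3(BJ)/def2-TZVP//B3LYP-D3(BJ)/def2-SVP in the gas phase.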